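I start with the drawing: `C=CC[N+:3](=[CH2:9])[O-:1].C[C:5](C1CC1)=[CH2:8]>>C=CC[N:3]1[CH2:9][CH2:8][C@@:5](C)(C2CC2)[O:1]1`. N3 carries an allyl group and the oxygen O1. N3 is also double-bonded to C9, a bare methylene end. O1 bears the negative charge and N3 the positive one. On the other partner, C5 carries a methyl group and a cyclopropyl group. Its double-bond neighbour C8 is a bare methylene end.

As drawn, from left to right, this step is a 1,3-dipolar cycloaddition of a nitrone to an alkene.

I commit to the connections. C9-C8 forms. O1-C5 forms. C9-N3 drops to a single bond, and C8-C5 drops to a single bond. The product has a five-membered ring: N3, C9, C8, C5 and O1.

Now the forecaster's reasoning. The forecaster reasoned that a bond to a fully substituted carbon would raise the barrier. It mistakenly thought that the lost translational and rotational freedom would raise it too: that entropic cost raises a free-energy barrier, not the electronic-energy barrier forecast here. For the energy of the whole step, the forecaster reasoned that two pi bonds would give way to two sigma bonds. It judged that branching at the new tetrasubstituted carbon would add some stabilisation. It assumed that the new ring would take part of that gain back.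

I need a number now, so I fix the terms: unless something else is named, an energy here is an electronic energy at ωB97M-V/def2-TZVP on geometries from B3LYP-D3(BJ)/def2-SVP in the gas phase and a barrier is counted from the separated molecules. The calculation gives a barrier of 11.7 kcal/mol at ωB97M-V/def2-TZVP//B3LYP-D3(BJ)/def2-SVP in the gas phase, in electronic energy, above the separated molecules. The blind forecast of 14.0 kcal/mol for the barrier in electronic energy above the separated molecules at ωB97M-V/def2-TZVP//B3LYP-D3(BJ)/def2-SVP in the gas phase lies 2.3 kcal/mol over the calculated value.

Next I move the zero. I start from the complex of the two partners and find a barrier of 18.0 kcal/mol at ωB97M-V/def2-TZVP//B3LYP-D3(BJ)/def2-SVP in the gas phase, in electronic energy, above the complex of the two partners. How far apart do the two zeros lie? I go back to the level of the geometries to ask. Counted from the complex of the two partners the barrier in electronic energy at B3LYP-D3(BJ)/def2-SVP in the gas phase is 8.6 kcal/mol higher than counted from the separated molecules. One caution: in a basis of this size each partner borrows the other's basis functions once the two are close, which lowers the complex and the transition state by a few kcal/mol against the separated molecules (basis-set superposition).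

Now the level. I keep the geometries and change the method. Side by side, on the geometries optimised at B3LYP-D3(BJ)/def2-SVP, the saddle point's and those of the minima on both sides, the barrier in electronic energy above the separated molecules in the gas phase comes to 6.2 kcal/mol at B3LYP-D3(BJ)/def2-SVP, 5.2 kcal/mol at PBE0-D3(BJ)/def2-SVP, 8.6 kcal/mol at ωB97X-D/def2-SVP and 11.7 kcal/mol at ωB97M-V/def2-TZVP. I measure each change against the level of the geometries. From B3LYP-D3(BJ)/def2-SVP to PBE0-D3(BJ)/def2-SVP//B3LYP-D3(BJ)/def2-SVP the barrier, counted from the separated molecules, moves by 1.0 kcal/mol: the two values count as about the same; both barriers are in electronic energy in the gas phase. Then, from B3LYP-D3(BJ)/def2-SVP to ωB97X-D/def2-SVP//B3LYP-D3(BJ)/def2-SVP the barrier, counted from the separated molecules, rises by 2.4 kcal/mol; both barriers are in electronic energy in the gas phase.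

Last, I surround the molecules with a continuum. Going from the gas phase to a conductor-like polarizable continuum model of toluene at B3LYP-D3(BJ)/def2-SVP, in electronic energy, raises the barrier, counted from the separated molecules, by 1.5 kcal/mol. Next, going from the gas phase to the SMD (solvation model based on density) continuum model of toluene at B3LYP-D3(BJ)/def2-SVP, in electronic energy, raises the barrier, counted from the separated molecules, by 1.7 kcal/mol. Then, going from the gas phase to a conductor-like polarizable continuum model of acetonitrile at B3LYP-D3(BJ)/def2-SVP, in electronic energy, raises the barrier, counted from the separated molecules, by 2.8 kcal/mol. Finally, going from the gas phase to the SMD (solvation model based on density) continuum model of acetonitrile at B3LYP-D3(BJ)/def2-SVP, in electronic energy, raises the barrier, counted from the separated molecules, by 2.5 kcal/mol.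

Where does the step lead? I get a -29.9 kcal/mol reaction energy at ωB97M-V/def2-TZVP//B3LYP-D3(BJ)/def2-SVP in the gas phase, in electronic energy, between the minima at the two ends of the path. I also note a -23.4 kcal/mol reaction energy at B3LYP-D3(BJ)/def2-SVP in the gas phase, in electronic energy, between the minima at the two ends of the path. I finish with a -39.0 kcal/mol reaction energy at ωB97M-V/def2-TZVP//B3LYP-D3(BJ)/def2-SVP in the gas phase, in electronic energy, between the separate, relaxed molecules of the two sides. The blind forecast of -28.0 kcal/mol for the reaction energy in electronic energy between the separate, relaxed molecules of the two sides at ωB97M-V/def2-TZVP//B3LYP-D3(BJ)/def2-SVP in the gas phase lies 11.0 kcal/mol over the calculated value.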